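Put this step on the board and read it with me: `C[Si](C)(C)[CH:3]=[N+:8]=[N-:9].COC(=O)C[C:5]#[CH:6]>>COC(=O)C[C:5]1=[CH:6][N:9]=[N:8][C@@H:3]1[Si](C)(C)C`.

The forecaster judged the alkyne essentially unactivated at first sight. It reasoned that the methylene spacer would insulate the ester group from the triple bond. The forecaster concluded that the ester group would neither lower the empty orbital of the alkyne nor conjugate with the forming ring.

And the other molecule? The forecaster thought that the trimethylsilyl group on C3 would raise the filled orbital of the diazo compound a little and make C3 more nucleophilic.

What does that carbon meet? You can read it off the product: C3 is bonded to C5, the alkyne carbon that carries the side chain, and N9 is bonded to the terminal carbon C6. Two bonds form, and the ring that closes holds five atoms. The forecaster expected the contact at C5 to push the barrier up and to stretch the carbon-carbon distance at the transition state. It guessed a figure for the barrier from these thoughts.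

Where should the transition state sit along the path? The forecaster reasoned that closing the ring would release a large amount of energy, so the transition state should sit early. It guessed a length for C3-C5 and another for N9-C6 with both forming bonds still long.

Now to the calculation. As drawn, from left to right, this step is a 1,3-dipolar cycloaddition of a diazo compound to an alkyne. Partner A is `C[Si](C)(C)[CH:3]=[N+:8]=[N-:9]`, which bears C3, N8 and N9, and partner B is `[CH:6]#[C:5]CC(=O)OC`, which bears C5 and C6. Along the path the bonds change in one stage. The saddle point has a single imaginary frequency of 473i cm-1.

Take the new carbon-carbon bond. The optimised structure shows C3-C5 measuring 2.27 Å at the transition state. The forecast of 2.30 Å for C3-C5 is 0.03 Å longer than the calculated value and counts as a hit.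

And the other new bond? Here the structure has N9-C6 measuring 2.24 Å. The forecast of 2.42 Å for N9-C6 is 0.18 Å longer than the calculated value.

For scale, compare C3-C5 measuring 1.47 Å at the product end of the path and N9-C6 measuring 1.40 Å.

How far have the bonds come when you count electrons instead of ångströms? The bond orders are of Wiberg's kind, in the IAO basis and the charges are IAO charges, at B3LYP-D3(BJ)/def2-SVP. The bond order of C3-C5 at the transition state, 0.32, and that of N9-C6, 0.29, are about the same. Alongside these stand C3-N8 with a bond order of 1.33 at the transition state, C5-C6 with a bond order of 2.54 and N8-N9 with a bond order of 2.26. C3-C5 has covered 29% of the way to its product bond order, and N9-C6 has covered 24% of the way to its product bond order. On average the two forming bonds stand at 27% of their change in bond order.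

So where does the saddle point stand? The blind forecast that the transition state would be early holds: this is an early transition state.

Now the energies, and how they are counted. What follows is electronic energy at ωB97M-V/def2-TZVP on geometries from B3LYP-D3(BJ)/def2-SVP in the gas phase, with each barrier counted from the complex of the two partners, wherever nothing else is named.

Look at the frontier orbitals for a moment. The gap from the HOMO of partner A to the LUMO of partner B at B3LYP-D3(BJ)/def2-SVP, 5.9 eV, is smaller than the gap from the HOMO of partner B to the LUMO of partner A at B3LYP-D3(BJ)/def2-SVP, 6.2 eV. Which way has charge moved by the saddle point? Partner A has given up 0.11 e of charge at the transition state, and partner B has taken up 0.11 e of charge at the transition state.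

What does it cost to bend both molecules into this shape, and what comes back? The distortion sits against an electronic interaction energy of -20.7 kcal/mol between the two distorted partners at the transition state at B3LYP-D3(BJ)/def2-SVP in the gas phase. The 19.0 kcal/mol of electronic energy to distort partner A, the 13.5 kcal/mol of electronic energy to distort partner B and the electronic interaction energy of -20.7 kcal/mol between them add up to the barrier of 11.8 kcal/mol in electronic energy above the separated molecules at B3LYP-D3(BJ)/def2-SVP in the gas phase.

How does the step end? The two minima are separated by a reaction energy of -53.5 kcal/mol between the minima at the two ends of the path, in electronic energy at ωB97M-V/def2-TZVP//B3LYP-D3(BJ)/def2-SVP in the gas phase.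

And the climb from the complex itself? The calculation gives a barrier of 22.9 kcal/mol above the complex of the two partners, in electronic energy at ωB97M-V/def2-TZVP//B3LYP-D3(BJ)/def2-SVP in the gas phase. The blind forecast of 20.0 kcal/mol for the barrier in electronic energy above the complex of the two partners at ωB97M-V/def2-TZVP//B3LYP-D3(BJ)/def2-SVP in the gas phase lies 2.9 kcal/mol under the calculated value.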